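`C[C:3](=O)[O:6]/[CH:7]=[C:4](/C(F)F)[C:5](C)=[O:8]>>C[C:3](=O)[O:8]/[C:5](C)=[C:4](/C(F)F)[CH:7]=[O:6]`

`C[C:3](=O)[O:6]/[CH:7]=[C:4](/CC#N)[C:5](C)=[O:8]>>C[C:3](=O)[O:8]/[C:5](C)=[C:4](/CC#N)[CH:7]=[O:6]`

The two reactions drawn here belong to one class: read from left to right, each is a 1,5-shift of an acyl group between the two oxygens of an enol ester of a 1,3-dicarbonyl compound.

Both the difluoromethyl member and the cyanomethyl member start from one framework: an acetyl group, with C3 as its carbonyl carbon, is attached through O6 to the alkene carbon C7, which carries one hydrogen and a double bond to C4, and C4 is bonded to C5, the carbonyl carbon of a methyl ketone with O8 as its oxygen. In both reactions the acetyl group passes from one oxygen to the other: O8-C3 forms and O6-C3 breaks. Along the chain between the two oxygens, C4-C7 drops to a single bond and C5-C4 rises to a double bond, while C7-O6 rises to a double bond and O8-C5 drops to a single bond. The one group that differs stands on C4: a difluoromethyl group in the difluoromethyl member, a cyanomethyl group in the cyanomethyl member. C4 belongs to neither O8-C3 nor O6-C3; C7 and C5 stand between it and the two oxygens. Each product is an enol acetate: C7 has become an aldehyde carbon with O6 as its carbonyl oxygen, and C5 carries the methyl group, the acetoxy oxygen O8 and a double bond to C4, where the varied group stays.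

The level B3LYP-D3(BJ)/def2-SVP and the gas phase apply to every barrier here; which barrier is the lower is said only for gaps over 1.0 kcal/mol; the geometries come from B3LYP-D3(BJ)/def2-SVP for both kinds of energy, the harmonic frequencies from the same level; a barrier means, for both members, the height above the reactant at its lowest located minimum; to get the zero-point-corrected energy, the harmonic vibrations' zero-point energy is added to the electronic energy. The difluoromethyl member's barrier stands at 14.6 kcal/mol and the cyanomethyl member's at 18.0 kcal/mol in electronic energy; the difluoromethyl member's is the lower by 3.4 kcal/mol. The difluoromethyl member comes to a barrier of 13.9 kcal/mol in the zero-point-corrected energy, the cyanomethyl member to one of 17.2 kcal/mol, a gap of 3.3 kcal/mol with the difluoromethyl member as the lower. The change from electronic energy to the zero-point-corrected energy moves the difluoromethyl member's barrier by -0.7 kcal/mol and the cyanomethyl member's by -0.8 kcal/mol; the gap, the cyanomethyl member's barrier less the difluoromethyl member's, goes from +3.4 kcal/mol to +3.3 kcal/mol: a move of 0.1 kcal/mol. Among 311 counted pairs that 235 reactions of the class form, a single barrier moves by a median of 0.6 kcal/mol, the gap of a pair by a median of 0.2 kcal/mol, signs left aside; eight of ten gaps stay within 0.3 kcal/mol; where the gap is called in electronic energy, in 175 pairs, the order holds in the zero-point-corrected energy in 168, turns in none and is too close to call in 7; the count takes in this pair too. With a further pair of the class in view, what the gap is in electronic energy serves as the estimate in the zero-point-corrected energy, and eight of ten stay within 0.3 kcal/mol of that; a barrier by itself moves by 0.6 kcal/mol in the median, at least twice as far as a gap (0.2 kcal/mol); none of these numbers says how accurate the harmonic treatment is. With 0.1 kcal/mol, the move of this pair's gap lies within the allowance of 0.3 kcal/mol; the difluoromethyl member has the lower barrier in electronic energy and in the zero-point-corrected energy alike: the order holds.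

How often such an estimate holds was counted on some computed cases of the class; for further cases it may hold less often.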